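`NC(=O)[C:6](=O)[C:3](=[O:1])[NH:7]N`

Start with the drawings, because the reacting core is the same in both. A hydrazide nitrogen, N7, sits on the carbonyl carbon C3, which carries O1. C3 is joined to a second carbonyl carbon, C6. The one change is the group on C6: a carbamoyl group in `N[NH:7][C:3](=[O:1])[C:6](=O)C(N)=O` and an isopropenyl group in `C=C(C)[C:6](=O)[C:3](=[O:1])[NH:7]N`. In the carbamoyl member, C6 therefore has a carbonyl carbon on each side. In the isopropenyl member, C6 has C3 on one side and an alkene carbon on the other.

The change sits directly on a reacting atom. N7 moves from C3 to C6: N7-C6 forms, while C3-C6 and N7-C3 break. C3 leaves with O1 as carbon monoxide. Of N7, C3, C6 and O1, three form a ring at the transition state, and a bond that changes lies outside that ring.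

From the structures, the forecaster reasoned that the barrier would depend on how willingly C6 accepts the incoming nitrogen. It expected the carbamoyl member to offer a very electrophilic C6 between its two neighbouring carbonyl groups. The forecaster also thought that breaking C3-C6 would relieve the repulsion between adjacent carbonyl dipoles. The alkene in the isopropenyl member should push electron density into the carbonyl at C6, and the forecaster reasoned that this conjugation would be largely lost as C6 pyramidalized. The forecaster expected the carbamoyl member to have the lower barrier, and it guessed how wide the gap would be.

What follows is electronic energy at ωB97M-V/def2-TZVP on geometries from B3LYP-D3(BJ)/def2-SVP in the gas phase wherever nothing else is named, with each barrier counted from the minimum at the reactant end of the path. Turning to the two barriers, the blind forecast that the carbamoyl member would have the lower barrier holds: the barrier in electronic energy above the minimum at the reactant end of the path at ωB97M-V/def2-TZVP//B3LYP-D3(BJ)/def2-SVP in the gas phase for the isopropenyl member, 62.7 kcal/mol, is higher than that for the carbamoyl member, 53.3 kcal/mol. As for the width of the gap, the blind forecast of 4.0 kcal/mol for the gap by which the carbamoyl member would lie below the other, both barriers taken in electronic energy above the minimum at the reactant end of the path at ωB97M-V/def2-TZVP//B3LYP-D3(BJ)/def2-SVP in the gas phase, came out 5.4 kcal/mol too small. In the calculation, the barrier in electronic energy above the minimum at the reactant end of the path at ωB97M-V/def2-TZVP//B3LYP-D3(BJ)/def2-SVP in the gas phase of the isopropenyl member lies 9.4 kcal/mol above that of the carbamoyl member.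

Now for the transition states. By bond order is meant the Wiberg bond order in the IAO basis, at B3LYP-D3(BJ)/def2-SVP. The varied group sits on C6, so the two bonds at that atom are the place to look, N7-C6 and C3-C6. At the transition state of the carbamoyl member, N7-C6 is further along than C3-C6, and N7-C6 is further along than C3-C6 at the transition state of the isopropenyl member. The remaining bond to ask about is N7-C3, the link that N7 gives up. At the transition state of the carbamoyl member, C3-C6 is less advanced than N7-C3, and N7-C3 is further along than C3-C6 at the transition state of the isopropenyl member.

Setting the members bond against bond, the two members are about the same in the mean share of their change in bond order that the three forming and breaking bonds have made, the share of its change in bond order that N7-C6 has made, the share of its change in bond order that C3-C6 has made and the share of its change in bond order that N7-C3 has made, all at the transition state. On the position of the saddle point along the path, the transition state is central in both members. How evenly do the bonds change? The synchronicity at the transition state of the carbamoyl member, 0.64, is smaller than that at the transition state of the isopropenyl member, 0.70.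

Each path ends in carbon monoxide and a new hydrazide, `NNC(=O)C(N)=O` for the carbamoyl member and `C=C(C)C(=O)NN` for the isopropenyl member. The reaction energy in electronic energy between the minima at the two ends of the path at ωB97M-V/def2-TZVP//B3LYP-D3(BJ)/def2-SVP in the gas phase for the carbamoyl member, -7.3 kcal/mol, is lower than that for the isopropenyl member, -0.2 kcal/mol.

One last look at the barriers comes from the method used for the geometries. The carbamoyl member there has a barrier for the carbamoyl member of 55.1 kcal/mol in electronic energy above the minimum at the reactant end of the path at B3LYP-D3(BJ)/def2-SVP in the gas phase. The isopropenyl member has a barrier for the isopropenyl member of 64.4 kcal/mol in electronic energy above the minimum at the reactant end of the path at B3LYP-D3(BJ)/def2-SVP in the gas phase.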